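Look at the reaction as drawn: `[CH:9]#[N+:6][S-:2].CC(=O)c1ccc([C:1]#[CH:4])cc1>>CC(=O)c1ccc(-[c:1]2[cH:9][n:6][s:2][cH:4]2)cc1`. On the alkyne, C1 carries a benzene ring with an acetyl group in the para position, while C4 carries hydrogen alone. On the other partner, C9 carries hydrogen and is joined to N6, which bears the positive formal charge, and S2 at the other end bears the negative one. Two bonds must form: C9-C1 and S2-C4. The step drawn here, read from left to right, is a 1,3-dipolar cycloaddition of a nitrile sulfide to an alkyne.

How high is the barrier of this step? And when you quote it, which kind of energy do you mean, and from which zero do you count? Barriers are counted from the separated molecules; unless something else is named they are given in electronic energy, in the gas phase, at ωB97M-V/def2-TZVP//B3LYP-D3(BJ)/def2-SVP.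

Begin with the bare electronic energy, where the calculation places the saddle point at a barrier of 10.1 kcal/mol in electronic energy above the separated molecules at ωB97M-V/def2-TZVP//B3LYP-D3(BJ)/def2-SVP in the gas phase. What about zero-point energy? The computed value is a barrier of 10.8 kcal/mol in electronic energy with zero-point energy above the separated molecules at ωB97M-V/def2-TZVP//B3LYP-D3(BJ)/def2-SVP in the gas phase. And enthalpy? Here you find a barrier of 10.3 kcal/mol in enthalpy above the separated molecules at ωB97M-V/def2-TZVP//B3LYP-D3(BJ)/def2-SVP in the gas phase. Now take free energy, which stands at a barrier of 20.5 kcal/mol in free energy (harmonic, 1 atm) above the separated molecules at ωB97M-V/def2-TZVP//B3LYP-D3(BJ)/def2-SVP in the gas phase. Change the treatment of the low modes, and you read a barrier of 21.9 kcal/mol in free energy (low modes after Grimme, 1 atm) above the separated molecules at ωB97M-V/def2-TZVP//B3LYP-D3(BJ)/def2-SVP in the gas phase.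

One choice remains. A standard state is the reference concentration of each species that a free energy is quoted for, and for dissolved molecules it is a fixed molarity in place of a fixed gas pressure. Move to that convention, and the two free energies become a barrier of 18.6 kcal/mol in free energy (harmonic, 1 M) above the separated molecules at ωB97M-V/def2-TZVP//B3LYP-D3(BJ)/def2-SVP in the gas phase and a barrier of 20.0 kcal/mol in free energy (low modes after Grimme, 1 M) above the separated molecules at ωB97M-V/def2-TZVP//B3LYP-D3(BJ)/def2-SVP in the gas phase.

What about the starting point? So far every count began at the separated molecules. A second zero is open to you, and from it you count a barrier of 14.1 kcal/mol in electronic energy above the complex of the two partners at ωB97M-V/def2-TZVP//B3LYP-D3(BJ)/def2-SVP in the gas phase. For enthalpy the same zero carries a barrier of 13.3 kcal/mol in enthalpy above the complex of the two partners at ωB97M-V/def2-TZVP//B3LYP-D3(BJ)/def2-SVP in the gas phase. For free energy you have a barrier of 16.7 kcal/mol in free energy (harmonic, 1 atm) above the complex of the two partners at ωB97M-V/def2-TZVP//B3LYP-D3(BJ)/def2-SVP in the gas phase, and with the other standard state a barrier of 16.7 kcal/mol in free energy (harmonic, 1 M) above the complex of the two partners at ωB97M-V/def2-TZVP//B3LYP-D3(BJ)/def2-SVP in the gas phase. How far apart do the two zeros lie? Counted from the complex of the two partners the barrier in electronic energy at B3LYP-D3(BJ)/def2-SVP in the gas phase is 5.1 kcal/mol higher than counted from the separated molecules. Keep basis-set superposition in mind: with a double-zeta basis, partners that sit close use each other's basis functions, so the complex and the saddle point both come out a few kcal/mol too low relative to the separated molecules.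

Where does the step lead? The product `CC(=O)c1ccc(-c2cnsc2)cc1` has a five-membered ring. The calculation reports a reaction energy of -78.4 kcal/mol in electronic energy between the minima at the two ends of the path at B3LYP-D3(BJ)/def2-SVP in the gas phase. The step ends with a reaction energy of -85.1 kcal/mol in electronic energy between the minima at the two ends of the path at ωB97M-V/def2-TZVP//B3LYP-D3(BJ)/def2-SVP in the gas phase.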